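Bonds to make and break in `C[C@H:5](c1cccc(Cl)c1)/[CH:2]=[CH:7]\[CH:1]=[CH2:3]>>C/[C:5](c1cccc(Cl)c1)=[CH:2]/[CH:7]=[CH:1]\[CH3:3]`: H5-C3 forms, H5-C5 breaks. The step drawn here, read from left to right, is a [1,5]-sigmatropic hydrogen shift.

Start with the reactant, an open chain with one stereocentre, C5. C5 bears four different things: a methyl group, a chlorophenyl ring with its chlorine meta to the point of attachment, the hydrogen H5, and the alkene carbon C2. The reacting atoms make up a chain of five carbons, C5, C2, C7, C1 and C3, with H5 on the C5 end. Along that chain, C2-C7 is drawn as a double bond, C7-C1 as a single bond and C1-C3 as a double bond. C3 is a terminal methylene carbon with two hydrogens, and C2, C7 and C1 carry one hydrogen each. Across C2-C7, C5 and C1 stand cis as drawn. Reactant and product are isomers, neither carries a formal charge, and the chlorophenyl ring and the methyl group on C5 stay as drawn on both sides.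

In the product, C5-C2 rises to a double bond and C7-C1 rises to a double bond, while C2-C7 drops to a single bond and C1-C3 drops to a single bond. C5 now bears the methyl group, the chlorophenyl ring and C2, and it is a stereocentre no longer. C3 is a new methyl group on C1, holding the former H5 and its two original hydrogens. Across C7-C1, C2 and C3 stand cis as drawn, and across C5-C2, the chlorophenyl ring and C7 stand cis.

B3LYP-D3(BJ)/def2-SVP, gas phase, for energies, geometries and harmonic frequencies alike; in this class one molecule passes through the saddle point, and both barriers count from the reactant at its lowest located minimum. Vibrations keep half a quantum each even at absolute zero: the zero-point energy; its change on the way to the saddle point goes into the barrier. In electronic energy 33.4 kcal/mol, with zero-point energy 30.0 kcal/mol: this reaction's correction comes to -3.4 kcal/mol. Four in five of 610 counted reactions of the class show a correction from -3.5 kcal/mol to -2.4 kcal/mol, median -3.0 kcal/mol. A margin of 0.6 kcal/mol around the electronic barrier less 3.0 kcal/mol took in at least four in five of these reactions: keep it for a further reaction. Here: 33.4 kcal/mol less 3.0 kcal/mol leaves 30.4 kcal/mol, against 30.0 kcal/mol computed: 0.4 kcal/mol apart, inside the margin.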